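Draw the two ketenes side by side: `O=[C:8]=[CH:4]Br` for the bromo member and `O=[C:8]=[CH:4]F` for the fluoro member. Each one meets the same aldehyde, `C[Si](C)(C)CC[CH:9]=[O:6]`. The one difference is the halogen, and it sits on C4, the end carbon of the ketene. C4 is itself a reacting atom: C4-C9 forms to the aldehyde carbon, and C8-O6 forms between the central ketene carbon and the aldehyde oxygen. The silicon-bearing chain stands on C9 and is the same in both members. The product in each case is a four-membered ring holding one oxygen, with the halogen on a ring carbon beside the carbonyl.

The forecaster reasoned that O6 would add to C8 ahead of the C4-C9 bond, with negative charge building on C4. It reasoned that whatever steadied this charge should help the reaction. The forecaster argued that the lone pairs of fluorine would repel that charge. It thought that a diffuse, polarizable bromine would take up the charge comfortably. The forecaster expected the bromo member to have the lower barrier, and it guessed the size of the gap.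

Barriers are counted from the separated molecules; unless something else is named they are given in electronic energy, in the gas phase, at ωB97M-V/def2-TZVP//B3LYP-D3(BJ)/def2-SVP. The blind forecast that the bromo member would have the lower barrier does not hold: the barrier in electronic energy above the separated molecules at ωB97M-V/def2-TZVP//B3LYP-D3(BJ)/def2-SVP in the gas phase for the fluoro member, 10.2 kcal/mol, is lower than that for the bromo member, 16.6 kcal/mol. On the size of the gap, the blind forecast of 2.0 kcal/mol for the gap by which the bromo member would lie below the other, both barriers taken in electronic energy above the separated molecules at ωB97M-V/def2-TZVP//B3LYP-D3(BJ)/def2-SVP in the gas phase, came out 8.4 kcal/mol too large. With bromine on C4 in place of fluorine, the barrier in electronic energy above the separated molecules at ωB97M-V/def2-TZVP//B3LYP-D3(BJ)/def2-SVP in the gas phase of the bromo member lies 6.4 kcal/mol above that of the fluoro member. As a second reading, the barrier in electronic energy above the separated molecules at B3LYP-D3(BJ)/def2-SVP in the gas phase for the fluoro member, 7.1 kcal/mol, is lower than that for the bromo member, 12.5 kcal/mol.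

Now the transition states, one bond at a time. The halogen stands on C4, and the bond to ask about next is C4-C9. In the optimised structures, C4-C9 at the transition state of the fluoro member, 2.47 Å, is longer than that bond at the transition state of the bromo member, 2.38 Å. The other new bond joins the aldehyde oxygen to the central ketene carbon. For this one, C8-O6 at the transition state of the fluoro member, 1.76 Å, is longer than that bond at the transition state of the bromo member, 1.71 Å.

Lengths are one measure of a bond; the bond orders are of Wiberg's kind, in the IAO basis, at B3LYP-D3(BJ)/def2-SVP. How far have the two new bonds come? The mean share of their change in bond order that the two forming bonds have made at the transition state of the fluoro member, 31%, is smaller than that at the transition state of the bromo member, 37%. Placed on the path as a whole, the transition state is early in both members. As to how evenly the two bonds change, the synchronicity at the transition state of the fluoro member, 0.74, and that at the transition state of the bromo member, 0.73, are about the same. Where the step ends, the reaction energy in electronic energy between the separate, relaxed molecules of the two sides at ωB97M-V/def2-TZVP//B3LYP-D3(BJ)/def2-SVP in the gas phase for the bromo member, -38.2 kcal/mol, is higher than that for the fluoro member, -46.5 kcal/mol.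

Does the C4-C9 distance at the transition state go along with the barrier here?

In this pair the lower barrier in electronic energy above the separated molecules at ωB97M-V/def2-TZVP//B3LYP-D3(BJ)/def2-SVP in the gas phase goes with the longer C4-C9 distance at the transition state.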